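`C=C/[CH:2]=[N+:5](\C)[CH2-:4].C/[CH:9]=[CH:1]\CO`

I have two bonds to make, C2-C1 and C4-C9, and the reaction as drawn is `C=C/[CH:2]=[N+:5](\C)[CH2-:4].C/[CH:9]=[CH:1]\CO>>C=C[C@H:2]1[N:5](C)[CH2:4][C@@H:9](C)[C@H:1]1CO`. Nothing is marked as breaking outright. C2-N5 drops to a single bond. C1-C9 drops to a single bond.

Now the partners, one at a time. In `C=C/[CH:2]=[N+:5](\C)[CH2-:4]`, C2 carries the vinyl group and is double-bonded to N5. N5 carries a methyl group and the positive formal charge. C4 is a methylene end with the negative formal charge. N5 is the middle atom, with C2 and C4 on either side of it. In `C/[CH:9]=[CH:1]\CO`, C9 carries a methyl group, C1 carries the hydroxymethyl group, and a double bond joins the two.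

I pair them up. C2 goes to C1, and C4 goes to C9. So N5, C2, C1, C9 and C4 close a ring of five atoms, and I check that against `C=C[C@H:2]1[N:5](C)[CH2:4][C@@H:9](C)[C@H:1]1CO`. There C2 still carries the vinyl group, C1 the hydroxymethyl group, and C9 the methyl group. C4 is a methylene group between N5 and C9. N5 is neutral and keeps its methyl group. C2, C1 and C9 are drawn as stereocentres. That is the drawn structure, and I commit to it.

The step drawn here, read from left to right, is a 1,3-dipolar cycloaddition of an azomethine ylide to an alkene. The transition state in the calculation is endo, with the methyl group on C9 as the reference.

I fix my terms now. Charges are IAO charges and bond orders are Wiberg bond orders in the IAO basis. Energies are given in electronic energy at B3LYP-D3(BJ)/def2-SVP in the gas phase and a barrier is counted from the complex of the two partners, unless something else is named.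

I look at C2-C1 and C4-C9 now. At 1% of the stretch of the path in which the bonds change, the electronic energy at B3LYP-D3(BJ)/def2-SVP in the gas phase is 3.8 kcal/mol above the complex of the two partners, with C2-C1 at 2.87 Å (bond order 0.06), C4-C9 at 2.81 Å (0.07).

Where does the transition state lie? The transition state comes at 34% of the stretch of the path in which the bonds change.

How high is it? The calculation gives a 6.6 kcal/mol barrier in electronic energy above the complex of the two partners at B3LYP-D3(BJ)/def2-SVP in the gas phase, next to a 5.7 kcal/mol barrier in electronic energy above the complex of the two partners at ωB97M-V/def2-TZVP//B3LYP-D3(BJ)/def2-SVP in the gas phase.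

How far have the bond changes come at the transition state? Judged by how far the bond changes have come at the transition state, 25% on average (under 40% early, over 60% late), the transition state is early; the per cent of the stretch says where it lies on the way, which is another measure.

The path has a single stage.

I return to C2-C1 and C4-C9 once more. At 98% of the stretch of the path in which the bonds change, the electronic energy at B3LYP-D3(BJ)/def2-SVP in the gas phase is 32.8 kcal/mol below the complex of the two partners, with C2-C1 at 1.80 Å (bond order 0.85), C4-C9 at 1.57 Å (0.96). The path goes on beyond the point at 98% of that stretch: the energy there is still 10.7 kcal/mol above the minimum at the product end of the path. The step comes with a reaction energy that comes to -43.5 kcal/mol in electronic energy between the minima at the two ends of the path at B3LYP-D3(BJ)/def2-SVP in the gas phase. For steps much like this one the more reliable ωB97M-V/def2-TZVP puts the reaction energy about 10 kcal/mol lower than B3LYP-D3(BJ)/def2-SVP does, which would make it about -54 kcal/mol for this step.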